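In the reactant `Fc1ccccc1[C@@H:1]([C:7]#[CH:8])[O:9][CH:2]=[CH2:3]`, C1 is a stereocentre that carries four different neighbours: the ortho-fluorophenyl ring, the ethynyl group through C7, the ether oxygen O9 and a hydrogen. C7 is triply bonded to C8, a terminal alkyne carbon with one hydrogen. On the other side of O9 stands a vinyl group, C2 doubly bonded to the terminal methylene carbon C3. The product `Fc1ccccc1[CH:1]=[C:7]=[CH:8][CH2:3][CH:2]=[O:9]` shows what has to happen. C3-C8 forms and O9-C1 breaks. C2-O9 rises to a double bond, which gives the aldehyde, and C1-C7 rises to a double bond, which makes C7 the middle carbon of an allene attached to the aryl ring. C3-C2 drops to a single bond, and C7-C8 drops from a triple to a double bond. The atoms O9, C1, C7, C8, C3 and C2 make up the ring of six atoms at the transition state.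

From the structures one would expect a single cyclic passage with no intermediate. The forecaster reasoned that the aryl ring on C1 could spread out whatever partial charge or radical character develops there, so that the carbon-oxygen bond should give way before the carbon-carbon bond closes. The forecaster thought that the new bond, joining two unsubstituted terminal carbons, would have no such help. The forecaster argued that the gain of a carbonyl group and of an allene conjugated with the ring should pull the saddle point toward the reactant side, but it judged that the position would still be central. For the barrier, the forecaster assumed the usual height of rearrangements of this type and expected the aryl group to take something off it.

Two conventions are needed for the walk along the path: the bond orders are of Wiberg's kind, in the IAO basis and the charges are IAO charges. For everything energetic, the level is B3LYP-D3(BJ)/def2-SVP in the gas phase and the energies are given in electronic energy, unless something else is named; a barrier is counted from the minimum at the reactant end of the path.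

The place to look on the reactant side of the summit is the pair of atoms at each end of the six-atom ring, O9 with C1 and C3 with C8: at 27% of the stretch of the path in which the bonds change the electronic energy at B3LYP-D3(BJ)/def2-SVP in the gas phase is 21.1 kcal/mol above the minimum at the reactant end of the path, with C3-C8 at 2.52 Å (bond order 0.14), O9-C1 at 1.78 Å (0.58). As for the summit itself, the transition state lies at 37% of the stretch of the path in which the bonds change. There, O9-C1 is further along than C3-C8 at the transition state. The climb comes out as a barrier of 22.3 kcal/mol in electronic energy above the minimum at the reactant end of the path at B3LYP-D3(BJ)/def2-SVP in the gas phase. On the same geometries the second method yields a barrier of 29.2 kcal/mol in electronic energy above the minimum at the reactant end of the path at ωB97M-V/def2-TZVP//B3LYP-D3(BJ)/def2-SVP in the gas phase. On the height, the blind forecast of 27.0 kcal/mol for the barrier in electronic energy above the minimum at the reactant end of the path at B3LYP-D3(BJ)/def2-SVP in the gas phase lies 4.7 kcal/mol over the calculated value. Regarding the location of the saddle point, the blind forecast that the transition state would be central does not hold: judged by how far the bond changes have come, the transition state is early.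

What remains is the product side, where the same two contacts are worth a second look: at 73% of the stretch of the path in which the bonds change the electronic energy at B3LYP-D3(BJ)/def2-SVP in the gas phase is 6.5 kcal/mol above the minimum at the reactant end of the path, with C3-C8 at 1.95 Å (bond order 0.70), O9-C1 at 2.21 Å (0.11). The midpoints of the two changes can be given separately: O9-C1 is half changed at 35% of the stretch of the path in which the bonds change, and C3-C8 is half changed at 58% of that stretch. The sequence: the blind forecast that O9-C1 would change before C3-C8 along the path has the numbers leaning in its favour: they put O9-C1 ahead, though not by enough on every measure for a firm call. The forecast that the path would run in one stage holds: along the path the bonds change in one stage.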